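The groups at the reacting atoms can be read off the reaction as drawn: `C[N+:3](=[CH2:2])[N-:4]C(=O)C(F)(F)F.C=CC[CH:6]=[CH2:7]>>C=CC[C@H:6]1[N:4](C(=O)C(F)(F)F)[N:3](C)[CH2:2][CH2:7]1`. As drawn, from left to right, this step is a 1,3-dipolar cycloaddition of an azomethine imine to an alkene.

The azomethine imine contains a chain of three heavy atoms, C2, N3 and N4. C2 is an unsubstituted methylene end, joined by a double bond to N3. N3 carries the formal positive charge and a methyl group, and a single bond links it to N4. N4 carries the formal negative charge and a trifluoroacetyl group: the carbonyl carbon of that group is bonded directly to N4, and the three fluorine atoms stand on the neighbouring carbon. The other molecule is a chain of five carbon atoms with a double bond at each end and one methylene group between the two double bonds. The double bond between C6 and C7 is the one that reacts. C7 is a terminal methylene carbon; C6 bears one hydrogen and the allyl group. Two bonds form: C2-C7 joins the two methylene ends, and N4-C6 joins the acylated nitrogen to the substituted alkene carbon. C2-N3 drops to a single bond, and C7-C6 drops to a single bond. The product contains a new five-membered ring made up of N3, N4, C6, C7 and C2, and it carries no formal charges. C2 and C7 are now ring methylene groups, N3 bears the methyl group, N4 bears the trifluoroacetyl group, and C6, with its hydrogen and allyl group, is a stereocentre.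

The two barriers are taken from the separated molecules; one level serves throughout, B3LYP-D3(BJ)/def2-SVP, for geometries and harmonic frequencies too; free energies are for ideal gases at 1 atm each, 298.15 K; in this class two molecules meet at the saddle point. The path computed for this step runs through the endo saddle point. A Gibbs free energy of activation adds to the electronic barrier the changes in zero-point energy, thermal enthalpy and, times minus the temperature, entropy. The electronic barrier of this step, 4.1 kcal/mol, becomes 18.7 kcal/mol in free energy: the correction amounts to +14.6 kcal/mol. +13.6 kcal/mol is the entropy term by itself: where two molecules moved and turned freely, one unit does so at the saddle point, and the rest has become vibration. A median correction of +15.1 kcal/mol comes from 339 counted steps of the class; the range +14.2 kcal/mol to +16.0 kcal/mol covers four of five; the step told here lies inside that range. With 15.1 kcal/mol added, the electronic barrier met the barrier in free energy within 0.9 kcal/mol in at least four of five counted steps; the same serves for a further step of the class. Here: 4.1 kcal/mol plus 15.1 kcal/mol makes 19.2 kcal/mol, against 18.7 kcal/mol computed: 0.5 kcal/mol apart, inside the margin.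

How often such an estimate holds was counted on some computed cases of the class; for further cases it may hold less often.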